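On seeing `[CH2:9]=[O+:5][O-:4].O=C1CC[CH:1]=[C:3]1Br>>O=C1CC[C@@H:1]2[O:4][O:5][CH2:9][C@:3]12Br`, the forecaster thought of a bent chain of three atoms closing on a ring double bond. The chain runs O4, O5, C9, with a formal negative charge on O4 and a formal positive charge on O5. The double bond joins C1 to C3, and C3 bears the bromine and is bonded to the ketone carbon. Two bonds form, C9-C3 and O4-C1, and O4 and O5 stay bonded to each other in the product. The ring of the second molecule holds five atoms, and the new ring of the product holds five as well.

As drawn, from left to right, this step is a 1,3-dipolar cycloaddition of a carbonyl oxide to an alkene.

Partner A is `[CH2:9]=[O+:5][O-:4]`, which bears O4, O5 and C9, and partner B is `O=C1CC[CH:1]=[C:3]1Br`, which bears C1 and C3.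

Which ends should pair up, and how closely? The forecaster reasoned that C1 was the electrophilic site of partner B and that O4 was the nucleophilic end of partner A. The bromine on C3 and the neighbouring carbonyl group were thought to stand in the way of C9. The forecaster concluded that O4-C1 would be the shorter distance at the transition state and that C9-C3 would stay considerably longer.

Where on the path should the transition state lie? The forecaster reasoned that partner A was highly reactive and that the ring closure would be strongly exothermic, so the transition state should be early, with both forming bonds still long.

What should the barrier be? The forecaster judged that tightening two fragments into one would cost free energy and would push the barrier upward from the intrinsic electronic value.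

Now the calculation, beginning with the energies. Barriers are counted from the complex of the two partners; unless something else is named they are given in free energy (low modes after Grimme, 1 M), in the gas phase, at ωB97M-V/def2-TZVP//B3LYP-D3(BJ)/def2-SVP. Across the whole step the calculation has a reaction energy of -52.4 kcal/mol in free energy (low modes after Grimme, 1 M) between the minima at the two ends of the path at ωB97M-V/def2-TZVP//B3LYP-D3(BJ)/def2-SVP in the gas phase. The next question is the height of the climb. With the saddle point and the minima on both sides kept as optimised at B3LYP-D3(BJ)/def2-SVP, the barrier in free energy (low modes after Grimme, 1 M) above the complex of the two partners in the gas phase comes to 3.4 kcal/mol at B3LYP-D3(BJ)/def2-SVP, 4.5 kcal/mol at M06-2X/6-31G(d), 3.4 kcal/mol at PBE0-D3(BJ)/def2-TZVP, 4.8 kcal/mol at ωB97X-D/def2-SVP and 4.7 kcal/mol at ωB97M-V/def2-TZVP. The blind forecast of 14.0 kcal/mol for the barrier in free energy (low modes after Grimme, 1 M) above the complex of the two partners at ωB97M-V/def2-TZVP//B3LYP-D3(BJ)/def2-SVP in the gas phase was 9.3 kcal/mol too high.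

What does it cost to bend each partner into its shape at the saddle point? The electronic distortion energy of partner A at B3LYP-D3(BJ)/def2-SVP in the gas phase, 3.2 kcal/mol, and that of partner B, 3.3 kcal/mol, are about the same. Against these costs stands an electronic interaction energy of -16.0 kcal/mol between the two distorted partners at the transition state at B3LYP-D3(BJ)/def2-SVP in the gas phase.

How far apart are the reacting atoms at the saddle point? For the carbon end, the product has C9-C3 at 1.53 Å at the product end of the path, and the optimised saddle point has C9-C3 at 2.50 Å at the transition state. The forecast of 2.45 Å for C9-C3 was 0.05 Å too short, which counts as a hit. The oxygen end shows O4-C1 at 1.43 Å at the product end of the path, and then O4-C1 at 2.24 Å at the transition state. The forecast of 2.05 Å for O4-C1 was 0.19 Å too short.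

Where does the charge sit on the way to the saddle point? Charges are IAO charges and bond orders are Wiberg bond orders in the IAO basis, at B3LYP-D3(BJ)/def2-SVP. The saddle point carries a net charge of 0.01 e on partner A at the transition state and a net charge of -0.01 e on partner B at the transition state. The atoms of the new oxygen-carbon link show O4 with a charge of -0.42 e at the reactant end of the path and O4 with a charge of -0.38 e at the transition state, and then C1 with a charge of -0.06 e at the reactant end of the path and C1 with a charge of -0.02 e at the transition state.

What remains is how far the bonds have come. The two new links have a C9-C3 bond order of 0.18 and an O4-C1 bond order of 0.24. The two double bonds drawn in the partners carry a C9-O5 bond order of 1.46 and a C3-C1 bond order of 1.55. C9-C3 has covered 16% of the way to its product bond order, and O4-C1 has covered 22% of the way to its product bond order. On average the two forming bonds stand at 19% of their change in bond order. Along the path the bonds change in one stage.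

On the place of the saddle point along the path: the blind forecast that the transition state would be early holds: the transition state is early.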